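Notes to self on the ring opening of `C=C[N@@+:2]1(O)[C-:7]=[N:9]1` to `C=C[N:2](O)[C:7]#[N:9]`.

On seeing the structures, the forecaster thought of a small ring that should open easily. As drawn, the reactant is a three-membered ring of N2, C7 and N9. N2 carries a formal positive charge plus a vinyl group and a hydroxyl group, and C7 carries a formal negative charge. N2-N9 breaks. The product is open-chain, with N2 neutral and bonded to a cyano group made of C7 and N9.

The forecaster reasoned that opening the ring would quench the charge separation and build a very strong carbon-nitrogen triple bond. It reasoned that the product should therefore lie a long way below the reactant. The forecaster judged the nitrogen-nitrogen single bond to be weak and long already in the reactant, so it expected that only a short stretch would be needed before the lone pair on C7 could engage N9. The groups on N2 were expected to do no more than accommodate the change at that atom. From a strong driving force and a weak bond the forecaster concluded that the barrier should be low. It also expected the transition state to come early on the path, with the breaking bond stretched only a short way from its starting value.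

Now the calculation, geometry before energy. The reacting atoms form a ring of three atoms at the saddle point, and the path runs in one stage. The optimised reactant has an N2-N9 distance of 1.48 Å at the reactant end of the path. At the saddle point the computed structure shows an N2-N9 distance of 1.93 Å at the transition state, with a single imaginary frequency of 484i cm-1. On that length, the blind forecast of 1.85 Å for N2-N9 at the transition state is 0.08 Å shorter than the calculated value and counts as a hit.

Next question for my own bookkeeping: how high is the climb? Convention to keep in mind for the energies: energies are given in electronic energy at ωB97M-V/def2-TZVP//B3LYP-D3(BJ)/def2-SVP in the gas phase, unless something else is named, and a barrier is counted from the minimum at the reactant end of the path. The opening comes out with a 13.9 kcal/mol barrier in electronic energy above the minimum at the reactant end of the path at ωB97M-V/def2-TZVP//B3LYP-D3(BJ)/def2-SVP in the gas phase. The blind forecast of 7.0 kcal/mol for the barrier in electronic energy above the minimum at the reactant end of the path at ωB97M-V/def2-TZVP//B3LYP-D3(BJ)/def2-SVP in the gas phase lies 6.9 kcal/mol under the calculated value. For the whole step the calculation finds a -56.6 kcal/mol reaction energy in electronic energy between the minima at the two ends of the path at ωB97M-V/def2-TZVP//B3LYP-D3(BJ)/def2-SVP in the gas phase.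

Then the electronic side of the saddle point. A note on definitions: the bond orders are of Wiberg's kind, in the IAO basis and the charges are IAO charges, at B3LYP-D3(BJ)/def2-SVP. The three ring bonds appear as N2-N9 with a bond order of 0.41 at the transition state, C7-N9 with a bond order of 2.30 and N2-C7 with a bond order of 0.73. For the charges I keep each atom next to its own starting value. N2 has 0.22 e on N2 at the reactant end of the path and 0.13 e on N2 at the transition state. N9 has -0.24 e on N9 at the reactant end of the path and -0.18 e on N9 at the transition state. How far along is the breaking bond? By bond order, N2-N9 has made 62% of its change in bond order. Where the saddle point sits on the path: the blind forecast that the transition state would be early does not hold: the transition state is late.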